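Question: how does the five-membered ring of `CC1=C(C)C(=O)N(N)C1` contract to `CC(=C=O)C1(C)CN1N`, and where along the path do the bonds change?

Start with the groups around the reacting atoms in `C[C:8]1=[C:5](C)C[N:1](N)[C:2]1=[O:4]`. N1 is a ring nitrogen that carries an amino group. It is bonded to the carbonyl carbon C2 and to a ring methylene. C2 bears the oxygen O4 and is joined to C8. C8 and C5 are the two ends of the ring double bond, and each carries a methyl group. C5 is also bonded to the same methylene that N1 holds. In the product `C[C:8](=[C:2]=[O:4])[C:5]1(C)C[N:1]1N` the bond N1-C5 forms, so a three-membered ring of N1, C5 and the methylene closes. The bond N1-C2 breaks. C8-C5 drops to a single bond, and C2-C8 rises to a double bond, which leaves a ketene unit hanging on C5. The reacting atoms N1, C2, C8 and C5 form a ring of four atoms in the transition state.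

What would one expect from the structures alone? The forecaster reasoned that nitrogen has to migrate from one end of a three-carbon chain to the other. It reasoned that such a shift should have no easy geometry, so the climb should be very costly. The forecaster judged the product to be poor in energy, and it expected a transition state that looks like the product. The forecaster thought that the bond from nitrogen to the carbonyl carbon would stretch ahead of the ring closure, since its loss should free the chain for nitrogen to swing across. It expected a single saddle, with no intermediate on the way.

Now the path. On conventions, unless something else is named, an energy here is an electronic energy at B3LYP-D3(BJ)/def2-SVP in the gas phase, and a barrier is counted from the minimum at the reactant end of the path, and bond orders are Wiberg bond orders in the IAO basis. Look at the two bonds of N1 at the reactant end of the stretch: at 1% of the stretch of the path in which the bonds change the electronic energy at B3LYP-D3(BJ)/def2-SVP in the gas phase is 24.8 kcal/mol above the minimum at the reactant end of the path, with N1-C5 at 2.34 Å (bond order 0.02), N1-C2 at 1.44 Å (1.02). The next thing to look at is where the top of the path lies. The calculation gives an 82.4 kcal/mol barrier in electronic energy above the minimum at the reactant end of the path at B3LYP-D3(BJ)/def2-SVP in the gas phase. Beside it stands an 82.5 kcal/mol barrier in electronic energy above the minimum at the reactant end of the path at ωB97M-V/def2-TZVP//B3LYP-D3(BJ)/def2-SVP in the gas phase. On the height: the blind forecast of 58.0 kcal/mol for the barrier in electronic energy above the minimum at the reactant end of the path at B3LYP-D3(BJ)/def2-SVP in the gas phase came out 24.4 kcal/mol too low. As for the place of the top, the transition state comes at 59% of the stretch of the path in which the bonds change. On that position: the blind forecast that the transition state would be late does not hold: judged by how far the bond changes have come, the transition state is central.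

Beyond the top, look again at the same two bonds of N1: at 75% of the stretch of the path in which the bonds change the electronic energy at B3LYP-D3(BJ)/def2-SVP in the gas phase is 73.4 kcal/mol above the minimum at the reactant end of the path, with N1-C5 at 1.49 Å (bond order 0.88), N1-C2 at 1.88 Å (0.39). Do the two bonds change one after the other? The calculation finds that N1-C5 reaches half of its change at 57% of the stretch of the path in which the bonds change, and that N1-C2 reaches half of its change at 63% of that stretch. On the sequence: the blind forecast that N1-C2 would change before N1-C5 along the path has the numbers leaning against it: they put N1-C5 ahead, though not by enough on every measure for a firm call. On the shape of the path: the forecast that the path would run in one stage holds: the path has a single stage.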